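`CCOc1ccccc1-[c:1]1[n:9][n:7][n:3](C)[n:4]1`

C1-N9 and N3-N7 are the bonds to look at in `CCOc1ccccc1-[c:1]1[n:9][n:7][n:3](C)[n:4]1>>CCOc1ccccc1[C:1]#[N+:4][N-:3]C.[N:9]#[N:7]`. As drawn, from left to right, this step is a loss of dinitrogen from a 2-substituted tetrazole to a nitrile imine.

The left side is a single molecule built around a five-membered ring of one carbon and four nitrogens. Read round from the carbon, the ring runs C1, N9, N7, N3, N4, and N4 closes back onto C1. C1 carries a benzene ring, and an ethoxy group is attached to the benzene carbon next to the one bonded to C1. N3 carries a methyl group, while N9, N7 and N4 carry nothing outside the ring.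

Both bonds to be broken are ring bonds, one on each side of the N7-N9 pair. C1-N9 breaks and N3-N7 breaks, which opens the five-membered ring and lifts N7 and N9 out of it as a unit. No bond joins two atoms that were apart in the reactant.

The right side is two molecules. One is dinitrogen, made up of N7 and N9 alone and drawn with a triple bond. The other is the nitrile imine, an open chain of C1, N4 and N3, with the ethoxy-bearing benzene ring on C1 at one end and the methyl group on N3 at the other. Its C1-N4 link is drawn as a triple bond, with a formal plus charge on N4 and a formal minus charge on N3.

The energies are electronic, in the gas phase; both levels are run on one set of geometries, from B3LYP-D3(BJ)/def2-SVP; by reaction energy is meant the difference between the separate, relaxed molecules of the two sides. This step's reaction energy reads 24.6 kcal/mol at B3LYP-D3(BJ)/def2-SVP and 17.3 kcal/mol at B3LYP-D3(BJ)/def2-TZVP, a shift of -7.3 kcal/mol. Within the class, over 274 counted steps, the median shift is -7.1 kcal/mol, with eight of ten between -7.6 kcal/mol and -6.4 kcal/mol; this step is among those counted and lies inside that span. Given a further step of the class, its reaction energy at B3LYP-D3(BJ)/def2-SVP less 7.1 kcal/mol stands for the one at B3LYP-D3(BJ)/def2-TZVP, allowing 0.7 kcal/mol (how far that span reaches from its median); what the margin covers is the shift's spread among the counted steps, not the error of either level. This step by the rule: 24.6 kcal/mol less 7.1 kcal/mol comes to 17.5 kcal/mol, where B3LYP-D3(BJ)/def2-TZVP gives 17.3 kcal/mol; the two values lie 0.2 kcal/mol apart, inside the margin.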